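Question: for the addition of `[H][H]` across a ring bond of `C[CH:9]1CC(N)(N)[C:2]1=O`, follow the changing bonds along the path, locate the transition state and give the height of the barrier.

The reacting atoms C9, C2, Ha and Hb form a ring of four atoms. In the labelled reactant `C[CH:9]1CC(N)(N)[C:2]1=O` C2 is the carbonyl carbon, and C9 is its neighbour that carries the methyl group. On its other side C2 is bonded to the carbon with the two amino groups, and one methylene group links that carbon back to C9. Ha and Hb are the two atoms of `[H][H]`. The product is the open chain `C[CH2:9]CC(N)(N)[CH:2]=O`. Reading one drawing against the other gives four changes. C9-C2 breaks, which opens the carbon ring. Ha-Hb breaks as well. C2-Ha forms, which turns the carbonyl carbon into an aldehyde carbon. C9-Hb forms, which turns C9 into a methylene group of the chain. Everything else in the molecule is bonded as it was.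

Three things are open. Where do the four atoms stand at the reactant end of the stretch, and what is the energy there? Where on the path does the transition state lie? How high is it?

Two conventions are needed for the answers. On the bonds, by bond order is meant the Wiberg bond order in the IAO basis, by charge the IAO charge. On the energies, what follows is electronic energy at B3LYP-D3(BJ)/def2-SVP in the gas phase wherever nothing else is named, with each barrier counted from the complex of the two partners.

The place to begin is the reactant end, looking at the distance of each hydrogen from its carbon and at the ring bond: at 2% of the stretch of the path in which the bonds change the electronic energy at B3LYP-D3(BJ)/def2-SVP in the gas phase is 25.9 kcal/mol above the complex of the two partners, with C9-Hb at 2.23 Å (bond order 0.00), C2-Ha at 2.12 Å (0.03), Ha-Hb at 0.77 Å (0.92), C9-C2 at 1.75 Å (0.83).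

Does the path then pass through any resting place? According to the calculation, the path has a single stage. As for the position of the top, the transition state comes at 40% of the stretch of the path in which the bonds change, and judged by how far the bond changes have come, the transition state is central. How do the four bonds compare at the top? For the hydrogen molecule against the bond to C9, Ha-Hb is further along than C9-Hb at the transition state. Against the bond to the carbonyl carbon, at the transition state, Ha-Hb is further along than C2-Ha. For the two bonds that meet at C9, at the transition state, C9-Hb is less advanced than C9-C2.

The next place to look is beyond the top, again at all four distances and at what remains between the two hydrogens: at 50% of the stretch of the path in which the bonds change the electronic energy at B3LYP-D3(BJ)/def2-SVP in the gas phase is 54.5 kcal/mol above the complex of the two partners, with C9-Hb at 1.36 Å (bond order 0.40), C2-Ha at 1.32 Å (0.61), Ha-Hb at 1.21 Å (0.10), C9-C2 at 1.95 Å (0.32).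

That leaves the height. The path itself has a barrier in electronic energy above the complex of the two partners at B3LYP-D3(BJ)/def2-SVP in the gas phase that comes to 64.0 kcal/mol. A single-point energy on the same geometries yields a barrier in electronic energy above the complex of the two partners at ωB97M-V/def2-TZVP//B3LYP-D3(BJ)/def2-SVP in the gas phase that comes to 65.7 kcal/mol.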